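Read the labels in `Brc1ccc([CH2:8][OH:3])cc1.C/[CH:9]=[N:6]/C>>Brc1ccc([CH:8]=[O:3])cc1.C[CH2:9][NH:6]C` and the bonds to make and break are plain: H8-C9 and H3-N6 form, H8-C8 and O3-H3 break. That is bookkeeping any bench chemist can do by eye. On the left stands a benzylic alcohol with a bromine on the ring, across from the carbon C8 that carries the oxygen O3. Its partner is an imine: C9 carries a methyl group and one hydrogen and is double-bonded to N6, which carries the other methyl group. On the right stand an aldehyde and a secondary amine.

Follow the two hydrogens. H8 starts on C8 and ends on C9, so it passes from carbon to carbon. H3 starts on O3 and ends on N6, so it passes from oxygen to nitrogen. Each hydrogen crosses from one molecule to the other, and the two atoms that receive them are the two ends of the imine double bond. Two molecules go in and two come out, every species is neutral as drawn, and no atom apart from these two hydrogens changes molecule.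

Now the heavy atoms. C8 starts with two hydrogens and keeps one, and C8-O3 rises to a double bond. C9-N6 drops to a single bond, C9 ends with two hydrogens, and N6 ends bonded to C9, its methyl group and the former H3. The alcohol is oxidised and the imine is reduced, with no metal, acid or base anywhere in the drawing. The ring and its bromine keep all their bonds, as do the two methyl groups. What does it cost to pass both hydrogens across in the same step?

No structure was relaxed in a solvent: each number there rests on single points at the gas-phase geometries and is set against the gas phase; energies are electronic, at B3LYP-D3(BJ)/def2-SVP, the barrier counted from the complex of the two partners; 0.5 kcal/mol or less counts as about the same. For the transfer of H8 and H3, the calculation gives a barrier of 32.0 kcal/mol in the gas phase. With the conductor-like model, acetonitrile lowers the barrier by 1.7 kcal/mol; toluene lowers it by 0.9 kcal/mol. With SMD, acetonitrile lowers the barrier by 2.0 kcal/mol; toluene lowers it by 0.9 kcal/mol. Which of the two continuum models is used, the conductor-like one or SMD, moves the barrier by no more than 0.5 kcal/mol for either solvent. The charges are IAO charges. The named atoms as drawn are C8 and O3 of the alcohol, C9 and N6 of the imine, and the hydrogens H8 and H3; at them H8-C8 and O3-H3 break, H8-C9 and H3-N6 form, C8-O3 rises to a double bond and C9-N6 drops to a single bond. Signs aside, the named atoms bear about as much charge at the transition state as at the reactant end of the path. Take 100 steps computed alike whose named atoms bear about as much charge, signs aside, at the transition state: acetonitrile in the conductor-like model lowers the barrier in 46 of them, leaves it about the same in 36 and raises it in 18; this step is among the 46 with the lower barrier; in SMD acetonitrile lowers this step's barrier.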